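Question: by which of its two six-membered transition-state shapes, boat or chair, does this silyl-substituted allyl vinyl ether rearrange with what barrier, and what sets the two apart?

Begin with the structure as drawn, `C[Si](C)(C)/[CH:6]=[CH:7]\[CH2:5][O:2][CH:1]=[CH2:9]`. O2 links a two-atom piece and a three-atom piece. On one side stands the vinyl group, C1 and C9, and neither carbon carries anything but hydrogen. On the other side stands the allyl part: the methylene C5 on oxygen, then C7, then C6. C6 carries the trimethylsilyl group, and the double bond between C7 and C6 is drawn cis. The two ends C9 and C6 are unbonded in the reactant.

The bonds that change are the same on both paths. C9-C6 forms. O2-C5 breaks. C1-O2 rises to a double bond, which gives the aldehyde, and C5-C7 rises to a double bond, which gives the new vinyl group. C9-C1 drops to a single bond, and C7-C6 drops to a single bond. The whole reaction on the boat path reads `C[Si](C)(C)/[CH:6]=[CH:7]\[CH2:5][O:2][CH:1]=[CH2:9]>>C[Si](C)(C)[C@@H:6]([CH2:9][CH:1]=[O:2])[CH:7]=[CH2:5]`. The fork lies in the shape of the ring of six reacting atoms alone. As drawn, the boat path ends in `[CH2:5]=[CH:7][C@H:6]([CH2:9][CH:1]=[O:2])[Si](C)(C)C`, the chair path in `[CH2:5]=[CH:7][C@@H:6]([CH2:9][CH:1]=[O:2])[Si](C)(C)C`; these two aldehydes are mirror images, and the configuration drawn at C6, the carbon that bears silicon, is arbitrary, since each path gives both enantiomers.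

What would one expect from the structures? The forecaster reasoned that the chair would keep the six atoms staggered. It reasoned that the boat would stack the two three-atom fragments eclipsed and would bear a penalty for that. The forecaster thought that the cis double bond would put the silyl group pseudoaxial in the chair, and it expected this to take away part of the chair's advantage. The unsubstituted vinyl carbons were thought to offer the boat nothing in return. The forecaster expected that the chair path would have the lower barrier, with a gap that should be reduced by the silyl group.

On the convention for energies: unless something else is named, an energy here is an electronic energy at ωB97M-V/def2-TZVP on geometries from B3LYP-D3(BJ)/def2-SVP in the gas phase, and a barrier is counted from the reactant at its lowest located minimum. As to the order of the two barriers, the blind forecast that the chair path would have the lower barrier holds: the barrier in electronic energy above the reactant at its lowest located minimum at ωB97M-V/def2-TZVP//B3LYP-D3(BJ)/def2-SVP in the gas phase on the chair path, 33.5 kcal/mol, is lower than that on the boat path, 38.3 kcal/mol. In the calculation, the barrier in electronic energy above the reactant at its lowest located minimum at ωB97M-V/def2-TZVP//B3LYP-D3(BJ)/def2-SVP in the gas phase of the chair path lies 4.8 kcal/mol below that of the boat path. The blind forecast of 3.0 kcal/mol for the gap by which the chair path would lie below the other, both barriers taken in electronic energy above the reactant at its lowest located minimum at ωB97M-V/def2-TZVP//B3LYP-D3(BJ)/def2-SVP in the gas phase, came out 1.8 kcal/mol too small, which counts as a hit. The verdict of the calculation is that the chair path is favoured over the boat path, of the paths computed.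

Next, the end points. Here the reaction energy in electronic energy between the separate, relaxed molecules of the two sides at ωB97M-V/def2-TZVP//B3LYP-D3(BJ)/def2-SVP in the gas phase on the boat path, -17.7 kcal/mol, and that on the chair path, -17.7 kcal/mol, are about the same.

Now the transition states themselves. A word on the quantities used: the bond orders are of Wiberg's kind, in the IAO basis and the charges are IAO charges, at B3LYP-D3(BJ)/def2-SVP. On its place along the path, the transition state is central in both paths. Regarding the two sigma bonds, at the boat transition state, C9-C6 is less advanced than O2-C5, and at the chair transition state, O2-C5 is further along than C9-C6. Set side by side, the two paths are about the same in the share of its change in bond order that C9-C6 has made, the share of its change in bond order that O2-C5 has made, the charge on C9, the charge on O2, the charge on C5 and the charge on C6, all at the transition state.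

Finally, the barriers at the level of the geometries: the barrier in electronic energy above the reactant at its lowest located minimum at B3LYP-D3(BJ)/def2-SVP in the gas phase on the boat path, 31.6 kcal/mol, is higher than that on the chair path, 27.5 kcal/mol.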